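`O=c1o[cH:6][cH:2][c:4](-c2ccccc2)[cH:5]1.Cl[C:1]#[CH:9]`

On the pyrone ring, the ring oxygen sits on C6, the phenyl group on C4 and the carbonyl carbon beside C5, while C2 bears only hydrogen; on the alkyne, chlorine sits on C1 and hydrogen on C9. The step as drawn is `O=c1o[cH:6][cH:2][c:4](-c2ccccc2)[cH:5]1.Cl[C:1]#[CH:9]>>O=C1O[C@@H:6]2[CH:2]=[C:4](c3ccccc3)[C@H:5]1[CH:9]=[C:1]2Cl`. As drawn, from left to right, this step is a Diels-Alder reaction of a 2-pyrone with an alkyne. Two bonds form, C5-C9 and C6-C1. C4-C2 rises to a double bond, while C5-C4 and C2-C6 drop to single bonds, and C9-C1 is drawn triple on the left of the arrow and double on the right.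

The forecaster reasoned that the ring would have to give up its delocalization on the way to the saddle point, and it expected a barrier above that of a plain open-chain diene. It thought the phenyl group on C4 would help through conjugation with the diene. The forecaster judged that chlorine would activate the alkyne only weakly. It argued that an alkyne should be a poorer partner than an alkene, because its linear geometry would have to bend. It concluded that the barrier would stand somewhat above that of an activated alkene cycloaddition. The forecaster reasoned that two new sigma bonds would outweigh the loss of one alkyne pi bond and of the ring's delocalization. It expected a clearly exothermic step, but one short of what a simple diene and alkyne would give.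

What follows is electronic energy at ωB97M-V/def2-TZVP on geometries from B3LYP-D3(BJ)/def2-SVP in the gas phase wherever nothing else is named, with each barrier counted from the separated molecules. The calculation finds a barrier in electronic energy above the separated molecules at ωB97M-V/def2-TZVP//B3LYP-D3(BJ)/def2-SVP in the gas phase that comes to 23.4 kcal/mol. The blind forecast of 27.0 kcal/mol for the barrier in electronic energy above the separated molecules at ωB97M-V/def2-TZVP//B3LYP-D3(BJ)/def2-SVP in the gas phase lies 3.6 kcal/mol over the calculated value.

Zero-point energy is the vibrational energy that a molecule keeps even at absolute zero, which the bare electronic energy leaves out. Its inclusion yields a barrier in electronic energy with zero-point energy above the separated molecules at ωB97M-V/def2-TZVP//B3LYP-D3(BJ)/def2-SVP in the gas phase that comes to 24.0 kcal/mol. Next comes a barrier in enthalpy above the separated molecules at ωB97M-V/def2-TZVP//B3LYP-D3(BJ)/def2-SVP in the gas phase that comes to 23.4 kcal/mol. The step to free energy gives a barrier in free energy (harmonic, 1 atm) above the separated molecules at ωB97M-V/def2-TZVP//B3LYP-D3(BJ)/def2-SVP in the gas phase that comes to 35.3 kcal/mol. The treatment of the low modes enters in a barrier in free energy (low modes after Grimme, 1 atm) above the separated molecules at ωB97M-V/def2-TZVP//B3LYP-D3(BJ)/def2-SVP in the gas phase that comes to 35.8 kcal/mol. The standard state comes next, with a barrier in free energy (harmonic, 1 M) above the separated molecules at ωB97M-V/def2-TZVP//B3LYP-D3(BJ)/def2-SVP in the gas phase that comes to 33.4 kcal/mol. The low-mode treatment at that standard state gives a barrier in free energy (low modes after Grimme, 1 M) above the separated molecules at ωB97M-V/def2-TZVP//B3LYP-D3(BJ)/def2-SVP in the gas phase that comes to 33.9 kcal/mol.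

The path closes on the bicyclic product. The geometry method gives a reaction energy of -37.6 kcal/mol in electronic energy between the minima at the two ends of the path at B3LYP-D3(BJ)/def2-SVP in the gas phase. The step ends with a reaction energy of -41.1 kcal/mol in electronic energy between the minima at the two ends of the path at ωB97M-V/def2-TZVP//B3LYP-D3(BJ)/def2-SVP in the gas phase. The two sides yield a reaction energy of -45.9 kcal/mol in electronic energy between the separate, relaxed molecules of the two sides at ωB97M-V/def2-TZVP//B3LYP-D3(BJ)/def2-SVP in the gas phase. The blind forecast of -25.0 kcal/mol for the reaction energy in electronic energy between the separate, relaxed molecules of the two sides at ωB97M-V/def2-TZVP//B3LYP-D3(BJ)/def2-SVP in the gas phase lies 20.9 kcal/mol over the calculated value.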